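In `CC(=O)[CH:6]=[N+:2]=[N-:9].Fc1cc(F)cc(C[C:8]#[CH:3])c1>>CC(=O)[C@@H:6]1[N:2]=[N:9][C:8](Cc2cc(F)cc(F)c2)=[CH:3]1`, a carbonyl group of an acetyl unit sits directly on C6, which also bears one hydrogen and is joined to the nitrogen chain of N2 and N9. At the alkyne, C3 is the terminal carbon and bears one hydrogen, while C8 carries a methylene group that leads to a ring with two fluorine atoms. Partner A is `CC(=O)[CH:6]=[N+:2]=[N-:9]`, which bears N2, C6 and N9, and partner B is `[CH:3]#[C:8]Cc1cc(F)cc(F)c1`, which bears C3 and C8.

As drawn, from left to right, this step is a 1,3-dipolar cycloaddition of a diazo compound to an alkyne.

Which bonds have to change? Comparing the two sides of the drawing, C6-C3 and N9-C8 are the new bonds, and a ring of five atoms closes. C6-N2 drops to a single bond. C3-C8, a triple bond on the left, is a double bond on the right.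

Does anything stand between the two sides, or does one saddle point connect them? The path has a single stage.

How long are the new bonds at that saddle point? The optimised structure has 2.20 Å for C6-C3 and 2.27 Å for N9-C8 at the transition state. Set beside these stand C6-C3 measuring 1.49 Å at the product end of the path and N9-C8 measuring 1.43 Å.

What motion carries the system across? The saddle point has a single imaginary frequency of 497i cm-1. In that motion, of the stretching of the two forming bonds in the imaginary mode, C6-C3 makes up 59%.

How far have the bonds come in terms of electrons shared? Bond orders are Wiberg bond orders in the IAO basis and charges are IAO charges, at B3LYP-D3(BJ)/def2-SVP. The bond order of C6-C3 at the transition state, 0.32, and that of N9-C8, 0.28, are about the same. On average the two forming bonds stand at 28% of their change in bond order at the transition state. The bonds of the old framework stand at a C6-N2 bond order of 1.26, a C3-C8 bond order of 2.52 and an N2-N9 bond order of 2.28. Where, then, does this point lie between the two ends? The transition state is early.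

Which partner gives electrons to the other on the way up? Partner A has given up 0.05 e of charge at the transition state, and partner B has taken up 0.05 e of charge at the transition state. At the carbon of the diazo chain, the calculation shows a charge of -0.27 e on C6 at the reactant end of the path and a charge of -0.16 e on C6 at the transition state.

What does it cost to bend each partner into its final shape at the saddle point? Unless the sentence names something else, read every energy as electronic energy at PBE0-D3(BJ)/def2-SVP on geometries from B3LYP-D3(BJ)/def2-SVP in the gas phase and every barrier as measured from the complex of the two partners. The electronic distortion energy of partner A at B3LYP-D3(BJ)/def2-SVP in the gas phase, 21.4 kcal/mol, is larger than that of partner B, 9.8 kcal/mol. Set against that cost stands an electronic interaction energy of -17.5 kcal/mol between the two distorted partners at the transition state at B3LYP-D3(BJ)/def2-SVP in the gas phase.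

How high is the pass itself, measured from the complex? The barrier in electronic energy above the complex of the two partners in the gas phase, always with the saddle point and the minima on both sides as optimised at B3LYP-D3(BJ)/def2-SVP, comes to 21.0 kcal/mol at B3LYP-D3(BJ)/def2-SVP, 22.6 kcal/mol at M06-2X/6-31G(d), 24.9 kcal/mol at M06-2X/def2-TZVP, 23.1 kcal/mol at ωB97M-V/def2-TZVP and 19.7 kcal/mol at PBE0-D3(BJ)/def2-SVP.

And where does the step end, once the ring is closed? The path finishes with a reaction energy of -49.1 kcal/mol at PBE0-D3(BJ)/def2-SVP//B3LYP-D3(BJ)/def2-SVP in the gas phase, in electronic energy, between the minima at the two ends of the path.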